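The ring of atoms in which the bonds change is the place to begin in `N#Cc1cccc([N:4]=[N+:8]=[N-:2])c1.O=C1OC(=O)[CH:3]=[CH:6]1>>N#Cc1cccc([N:4]2[N:8]=[N:2][C@@H:3]3C(=O)OC(=O)[C@H:6]23)c1`. At the transition state five atoms make up this ring: N4, N8 and N2 of the azide chain, and C3 and C6 of the carbon-carbon double bond in the second molecule. N4 carries the benzene ring with the cyano group. C3 and C6 each stand next to a carbonyl carbon.

Which bonds must change to get from the left side to the right? N4-C6 forms and N2-C3 forms. C6-C3 drops to a single bond, and N4-N8 drops to a single bond. The product holds a five-membered ring of three nitrogens and two carbons, fused to the five-membered ring that bears both carbonyl groups.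

As drawn, from left to right, this step is a 1,3-dipolar cycloaddition of an azide to an alkene.

How high does the path climb on its way to that product? Does the figure stay put when only the method for the energy changes? And where does the step end? Each question needs a convention for its energies. Unless something else is named, an energy here is an electronic energy at ωB97M-V/def2-TZVP on geometries from B3LYP-D3(BJ)/def2-SVP in the gas phase and a barrier is counted from the separated molecules.

On this footing the first question has a direct answer. The calculation gives a barrier of 17.2 kcal/mol at ωB97M-V/def2-TZVP//B3LYP-D3(BJ)/def2-SVP in the gas phase, in electronic energy, above the separated molecules.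

Now the structures stay as they are and only the method for the energy changes. What becomes of the figure? Side by side, on the geometries optimised at B3LYP-D3(BJ)/def2-SVP, the saddle point's and those of the minima on both sides, the barrier in electronic energy above the separated molecules in the gas phase comes to 11.2 kcal/mol at B3LYP-D3(BJ)/def2-SVP, 18.3 kcal/mol at B3LYP/6-31G(d), 10.0 kcal/mol at B3LYP-D3(BJ)/6-31G(d), 14.6 kcal/mol at M06-2X/6-31G(d) and 17.2 kcal/mol at ωB97M-V/def2-TZVP.

How does each of these stand against the level that supplied the geometries? Three comparisons settle this. In the first, from B3LYP-D3(BJ)/def2-SVP to B3LYP/6-31G(d)//B3LYP-D3(BJ)/def2-SVP the barrier, counted from the separated molecules, rises by 7.1 kcal/mol; both barriers are in electronic energy in the gas phase. In the second, from B3LYP-D3(BJ)/def2-SVP to B3LYP-D3(BJ)/6-31G(d)//B3LYP-D3(BJ)/def2-SVP the barrier, counted from the separated molecules, falls by 1.2 kcal/mol; both barriers are in electronic energy in the gas phase. In the third, from B3LYP-D3(BJ)/def2-SVP to M06-2X/6-31G(d)//B3LYP-D3(BJ)/def2-SVP the barrier, counted from the separated molecules, rises by 3.4 kcal/mol; both barriers are in electronic energy in the gas phase.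

Every one of these figures belongs to the same saddle point. That leaves the last question: where does the step lead, once both new bonds stand?

The step has a reaction energy of -14.8 kcal/mol at B3LYP-D3(BJ)/def2-SVP in the gas phase, in electronic energy, between the minima at the two ends of the path.

The reaction has a reaction energy of -18.6 kcal/mol at ωB97M-V/def2-TZVP//B3LYP-D3(BJ)/def2-SVP in the gas phase, in electronic energy, between the minima at the two ends of the path.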